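The forecaster could see the structures, the bonds that change, the level and the medium, and it could see no number of the calculation. I start from the same drawing: `CC(C)[S:3][O:8][CH2:5][C:4]#[C:1]CC#N>>CC(C)[S@:3](=[O:8])[C:1](CC#N)=[C:4]=[CH2:5]`.

As drawn, from left to right, this step is a [2,3]-sigmatropic rearrangement of a propargylic sulfenate to an allenyl sulfoxide.

I read the left side atom by atom. An isopropyl group is attached to S3. S3 is joined to O8. O8 is joined to the methylene carbon C5. C5 is joined to C4, and C4 is joined to C1 by a triple bond. C1 carries the cyanomethyl group.

Now the right side. S3 still carries the isopropyl group, and it is now joined to C1 as well. O8 is attached to S3 alone. C1, C4 and C5 make up the allene. So C1-S3 forms and C5-O8 breaks. C4-C5 rises to a double bond. O8-S3 rises to a double bond. C1-C4 drops from a triple to a double bond. That is all the drawing gives me.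

Next comes the forecaster's reasoning. The forecaster pictured S3, O8, C5, C4 and C1 closing into a ring of five atoms. It reasoned that a lone pair on S3 would attack C1 as C5-O8 let go. It thought the isopropyl group would make the sulfur a good nucleophile. The forecaster judged the barrier from three things: a nucleophilic sulfur, a weak bond lost and a strong bond made. It reasoned that the sulfoxide would be much more stable than the sulfenate, so the transition state should come early. It expected C1-S3 to be still long there and C5-O8 to be stretched only moderately.

I turn to the calculation and take one question at a time. For the energies, unless something else is named, barriers are counted from the minimum at the reactant end of the path and given in free energy (harmonic, 1 M), in the gas phase, at ωB97M-V/def2-TZVP//B3LYP-D3(BJ)/def2-SVP. How high is the climb? The calculation gives a barrier of 16.8 kcal/mol in free energy (harmonic, 1 M) above the minimum at the reactant end of the path at ωB97M-V/def2-TZVP//B3LYP-D3(BJ)/def2-SVP in the gas phase. The blind forecast of 16.0 kcal/mol for the barrier in free energy (harmonic, 1 M) above the minimum at the reactant end of the path at ωB97M-V/def2-TZVP//B3LYP-D3(BJ)/def2-SVP in the gas phase was 0.8 kcal/mol too low, which counts as a hit.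

Now the saddle point itself. The optimised structure has a single imaginary frequency of 352i cm-1. How many stages does the path have? The path runs in one stage.

I go to the new bond. Its end point is C1-S3 at 1.85 Å at the product end of the path. At the saddle point I find C1-S3 at 2.07 Å at the transition state. The forecast of 2.45 Å for C1-S3 was 0.38 Å too long.

Then the bond that breaks. It starts from C5-O8 at 1.42 Å at the reactant end of the path. The computed geometry then has C5-O8 at 1.77 Å at the transition state. The forecast of 1.95 Å for C5-O8 was 0.18 Å too long.

What moves in the imaginary mode? Of the stretching of the two forming and breaking bonds in the imaginary mode, C5-O8 makes up 95%. The partner figure comes straight from the same mode: of the stretching of the two forming and breaking bonds in the imaginary mode, C1-S3 makes up 5%.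

Lengths alone leave me short, so I want electrons next. For that, by bond order is meant the Wiberg bond order in the IAO basis, by charge the IAO charge, at B3LYP-D3(BJ)/def2-SVP. The two drawn changes come in at a bond order of 0.58 for C1-S3 at the transition state and a bond order of 0.55 for C5-O8. Along the chain I read a bond order of 1.38 for C4-C5, a bond order of 1.07 for O8-S3 and a bond order of 2.15 for C1-C4.

Now the charges, each atom beside itself. For sulfur I set S3 with a charge of 0.29 e at the reactant end of the path beside S3 with a charge of 0.74 e at the transition state. For oxygen I set O8 with a charge of -0.50 e at the reactant end of the path beside O8 with a charge of -0.64 e at the transition state.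

Last question: how far along is the step? C1-S3 stands at 73% of its change in bond order. C5-O8 stands at 43% of its change in bond order. At the transition state, C1-S3 is further along than C5-O8. The two forming and breaking bonds have made 58% of their change in bond order on average at the transition state. On the place of the saddle point along the path: the blind forecast that the transition state would be early does not hold: the saddle point is central.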